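I begin with what the forecaster could see. It had the drawn structures, the bonds that change, the level and the medium. It had no number of the calculation. I put myself in the same seat and read the drawing.

The reactant is `N[NH:6][C:4](=O)[CH:2](N)O`. N6 carries H6 and is bonded to the carbonyl carbon C4. C4 is bonded to C2, which bears an amino group and a hydroxyl group. The products are `N[CH2:2]O` and `N[N:6]=[C:4]=O`. I compare the two sides. C2-H6 forms. N6-H6 breaks. C2-C4 breaks. N6-C4 rises to a double bond. The reacting atoms N6, C4, C2 and H6 make a ring of four atoms at the transition state.

Now the forecaster's reasoning, kept apart from mine. The forecaster reasoned that a hydrogen shift in a four-membered ring, coupled to the cleavage of a carbon-carbon bond, should be costly. It thought that H6 would move as a proton onto a carbon taking up the electron pair of the breaking bond. The forecaster pictured carbanion-like character on C2. It reasoned that the amino and hydroxyl groups on C2 would steady that charge somewhat, and that their lone pairs would push back against it. The forecaster argued that the terminal amino group on N6 would help the new double bond. It thought that the carbonyl oxygen would take up negative charge from N6. The forecaster concluded that these effects should trim the barrier below that of an unsubstituted amide. For the geometry, the forecaster expected C2-C4 to be stretched beyond a single bond and N6-H6 to be lengthened. It judged that both changes would stand at about the middle between reactant and product, so it expected a central transition state.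

I turn to the saddle point. In its geometry the calculation gives 1.43 Å for C2-H6 and 1.27 Å for N6-H6 and 2.13 Å for C2-C4 at the transition state. A word on definitions comes next: the bond orders are of Wiberg's kind, in the IAO basis and the charges are IAO charges, at B3LYP-D3(BJ)/def2-SVP on the data set's geometries. On how much each bond has changed: C2-C4 has made 66% of its change in bond order at the transition state, and N6-H6 has made 50% of its change in bond order. For the new bond to hydrogen, C2-H6 has made 35% of its change in bond order. For the three as a group, on average the three forming and breaking bonds stand at 50% of their change in bond order. The calculation also gives N6-C4 with a bond order of 1.50. I check the charge on the carbon that receives the hydrogen, and the calculation gives C2 with a charge of -0.03 e and H6 with a charge of 0.28 e.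

Now I need energies, and a convention for them: energies are given in electronic energy at B3LYP-D3/TZVP in the gas phase, unless something else is named, and a barrier is counted from the reactant as the data set optimised it on its own. The RGD1 data set reports no path followed from this saddle point at a DFT level; it assigned the saddle point to this reaction with a trained classifier; the energies, at B3LYP-D3/TZVP, are the set's own, and the bond orders and charges are ours, at B3LYP-D3(BJ)/def2-SVP on the set's geometries. For the forward climb the calculation gives a barrier in electronic energy at B3LYP-D3/TZVP in the gas phase (above the reactant as the data set optimised it on its own) that comes to 94.0 kcal/mol. Between the two sides it gives a reaction energy in electronic energy at B3LYP-D3/TZVP in the gas phase (between the molecules of the two sides, each as the data set optimised it on its own) that comes to 26.8 kcal/mol. For the way back it gives a 67.1 kcal/mol reverse barrier in electronic energy at B3LYP-D3/TZVP in the gas phase (above the separate products, each as the data set optimised it on its own).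

I go through the verdicts one at a time. On the bond from nitrogen to hydrogen: the blind forecast of 1.35 Å for N6-H6 at the transition state was 0.08 Å too long, which counts as a hit. On the carbon-carbon bond: the forecast of 2.10 Å for C2-C4 was 0.03 Å too short, which counts as a hit. On the place of the saddle point: the blind forecast that the transition state would be central holds: the saddle point is central. On the barrier: the blind forecast of 60.0 kcal/mol for the barrier in electronic energy at B3LYP-D3/TZVP in the gas phase (above the reactant as the data set optimised it on its own) was 34.0 kcal/mol too low.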